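In `CC(C)(C)OC(=O)[CH:5]=[N+:3]=[N-:4].CS[CH:7]=[CH2:6]>>CS[C@@H:7]1[N:4]=[N:3][C@H:5](C(=O)OC(C)(C)C)[CH2:6]1` the bonds to be made are C5-C6 and N4-C7; no bond is lost outright, and C5-N3 and C6-C7 each drop to a single bond. As drawn, from left to right, this step is a 1,3-dipolar cycloaddition of a diazo compound to an alkene. The diazo compound `CC(C)(C)OC(=O)[CH:5]=[N+:3]=[N-:4]` is tert-butyl diazoacetate, and its three reacting atoms form the chain C5, N3, N4. C5 bears one hydrogen and the tert-butyl ester group, attached through the carbonyl carbon. N3, the middle atom of the chain, carries the formal positive charge, and N4, the end atom, carries the formal negative charge. As drawn, N3 has a double bond to C5 and a double bond to N4. The alkene `[CH2:6]=[CH:7]SC` is methyl vinyl sulfide, and both of its double-bonded carbons react. C6 is the methylene end and bears two hydrogens; C7 bears one hydrogen and the sulfur of the methylsulfanyl group. The ends of the two reacting units are paired in one way: C5 meets the methylene end C6, and N4 meets the sulfur-bearing C7. The ester group and the methylsulfanyl group hold no changing bond. The product `CS[C@H:7]1[CH2:6][C@@H:5](C(=O)OC(C)(C)C)[N:3]=[N:4]1` is a five-membered ring of C5, N3, N4, C7 and C6, with no formal charge on any atom as drawn and a double bond between the two nitrogen atoms. C5 and C7 are new stereocentres in this ring, and C6 is a methylene group between them. In this class two molecules meet at the saddle point; level, geometries and harmonic frequencies: B3LYP-D3(BJ)/def2-SVP, gas phase; both barriers count from the separated molecules. Zero-point energy is what a molecule's vibrations keep at absolute zero; a barrier takes in its change from starting point to saddle point. 12.3 kcal/mol in electronic energy, 13.9 kcal/mol with zero-point energy: a correction of +1.6 kcal/mol. Four in five of 641 counted reactions of the class show a correction from +1.2 kcal/mol to +2.0 kcal/mol, median +1.6 kcal/mol. A margin of 0.4 kcal/mol around the electronic barrier plus 1.6 kcal/mol took in at least four in five of these reactions: keep it for a further reaction. For this reaction the sum is 13.9 kcal/mol, the computed barrier 13.9 kcal/mol: a gap of 0.0 kcal/mol, inside the margin.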